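Start from what is drawn: `CC(C)(C)C=[C:7]=[O:8].O=[C:1]=[CH:9]F>>CC(C)(C)/C=[C:7]1\[O:8][C:1](=O)[C@@H:9]1F`. In the partner on the left, C7 is the central carbon of the cumulene and O8 is its terminal oxygen. The carbon next to C7 carries one hydrogen and the tert-butyl group. In the other partner, C1 is the central carbon with its own oxygen, and C9 carries one hydrogen and the fluorine. The fluorine therefore stands on a reacting atom, while the tert-butyl group stands one carbon away from C7. C9-C7 forms and C1-O8 forms. C9-C1 drops to a single bond, and so does C7-O8. The product as drawn has a four-membered ring with an exocyclic double bond and a ring carbonyl. C9 ends up as its stereocentre, bearing the fluorine.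

The step drawn here, read from left to right, is a [2+2] cycloaddition of two ketenes to a 4-alkylidene beta-lactone (the diketene type).

The forecaster reasoned that the fluorine should make C1 a more electrophilic centre and help O8 bond to it. The forecaster expected the tert-butyl group to sit clear of the forming bonds. The forecaster concluded that the fluorinated partner should bring the barrier down somewhat. The forecaster reasoned that cumulated double bonds would be traded for single bonds plus a carbonyl and an exocyclic alkene on the ring. The forecaster argued that the release of cumulene energy should outweigh the cost of the ring, and that the ring should keep the step from running very strongly downhill.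

Now for energies: what follows is electronic energy at ωB97M-V/def2-TZVP on geometries from B3LYP-D3(BJ)/def2-SVP in the gas phase wherever nothing else is named, with each barrier counted from the separated molecules. The saddle point sits at a 14.9 kcal/mol barrier in electronic energy above the separated molecules at ωB97M-V/def2-TZVP//B3LYP-D3(BJ)/def2-SVP in the gas phase. On that height, the blind forecast of 23.0 kcal/mol for the barrier in electronic energy above the separated molecules at ωB97M-V/def2-TZVP//B3LYP-D3(BJ)/def2-SVP in the gas phase was 8.1 kcal/mol too high.

This same saddle point has a second starting point. That count comes to an 18.3 kcal/mol barrier in electronic energy above the complex of the two partners at ωB97M-V/def2-TZVP//B3LYP-D3(BJ)/def2-SVP in the gas phase. Counted from the complex of the two partners the barrier in electronic energy at B3LYP-D3(BJ)/def2-SVP in the gas phase is 6.1 kcal/mol higher than counted from the separated molecules. Keep basis-set superposition in mind: with a double-zeta basis, partners that sit close use each other's basis functions, so the complex and the saddle point both come out a few kcal/mol too low relative to the separated molecules.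

Next question: what happens to this one saddle point when only the method changes and the geometries stay put?

With the saddle point and the minima on both sides kept as optimised at B3LYP-D3(BJ)/def2-SVP, the barrier in electronic energy above the separated molecules in the gas phase comes to 12.9 kcal/mol at B3LYP-D3(BJ)/def2-SVP, 11.1 kcal/mol at B3LYP-D3(BJ)/6-31G(d), 15.5 kcal/mol at M06-2X/6-311+G(d,p), 15.4 kcal/mol at ωB97X-D/def2-SVP and 14.9 kcal/mol at ωB97M-V/def2-TZVP. Now the shifts, one method at a time. Set against B3LYP-D3(BJ)/def2-SVP, B3LYP-D3(BJ)/6-31G(d)//B3LYP-D3(BJ)/def2-SVP lowers the barrier, counted from the separated molecules, by 1.8 kcal/mol, both in electronic energy in the gas phase. Set against B3LYP-D3(BJ)/def2-SVP, M06-2X/6-311+G(d,p)//B3LYP-D3(BJ)/def2-SVP raises the barrier, counted from the separated molecules, by 2.6 kcal/mol, both in electronic energy in the gas phase. Set against B3LYP-D3(BJ)/def2-SVP, ωB97X-D/def2-SVP//B3LYP-D3(BJ)/def2-SVP raises the barrier, counted from the separated molecules, by 2.5 kcal/mol, both in electronic energy in the gas phase.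

What remains is where the step leads, down to the closed ring. The path ends with a reaction energy of -35.9 kcal/mol in electronic energy between the minima at the two ends of the path at ωB97M-V/def2-TZVP//B3LYP-D3(BJ)/def2-SVP in the gas phase. Beside it stands a reaction energy of -32.8 kcal/mol in electronic energy between the minima at the two ends of the path at B3LYP-D3(BJ)/def2-SVP in the gas phase. Then comes a reaction energy of -39.3 kcal/mol in electronic energy between the separate, relaxed molecules of the two sides at ωB97M-V/def2-TZVP//B3LYP-D3(BJ)/def2-SVP in the gas phase. The blind forecast of -25.0 kcal/mol for the reaction energy in electronic energy between the separate, relaxed molecules of the two sides at ωB97M-V/def2-TZVP//B3LYP-D3(BJ)/def2-SVP in the gas phase was 14.3 kcal/mol too high.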